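`CC[CH:6]=[N+:2]=[N-:3].C1CC1[C:9]#[CH:7]>>CC[C@@H:6]1[N:2]=[N:3][CH:7]=[C:9]1C1CC1`

`CC[CH:6]=[N+:2]=[N-:3].C[C:9]#[CH:7]>>CC[C@@H:6]1[N:2]=[N:3][CH:7]=[C:9]1C`

As drawn, from left to right, either reaction is a 1,3-dipolar cycloaddition of a diazo compound to an alkyne.

One change between the two structures: the group on C9 is a cyclopropyl ring in the cyclopropyl member and a methyl group in the methyl member. Everything else in the drawings is identical. The diazo partner is the same in both: C6 carries an ethyl group and one hydrogen and is double-bonded to N2, which bears the formal plus charge, and N2 is double-bonded to the terminal N3, which bears the formal minus charge. The other partner is a terminal alkyne with its hydrogen on C7: ethynylcyclopropane in the cyclopropyl member, propyne in the methyl member. In both members, two bonds form: C6-C9 and N3-C7. No bond breaks as drawn. C6-N2 drops to a single bond, and C9-C7, triple in the alkyne, drops to a double bond. That puts the cyclopropyl or methyl group directly on an atom that gains a bond. Each product is a five-membered ring of C6, N2, N3, C7 and C9, with one double bond between N2 and N3 and another between C7 and C9. C6 is a stereocentre bearing the ethyl group.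

The kind of energy and the medium stay the same throughout: electronic energy, in the gas phase; the energies at both levels rest on the geometries optimised at B3LYP-D3(BJ)/def2-SVP; two barriers that lie 1.0 kcal/mol or less apart count as too close to call; the two barriers have the same kind of zero: the separated molecules.

At B3LYP-D3(BJ)/def2-SVP the barrier is 12.2 kcal/mol for the cyclopropyl member and 13.4 kcal/mol for the methyl member; between the two lies a gap of 1.2 kcal/mol, the cyclopropyl member being the lower.

The cyclopropyl member's barrier stands at 14.5 kcal/mol and the methyl member's at 15.5 kcal/mol at B3LYP-D3(BJ)/def2-TZVP: 1.0 kcal/mol apart, and so too close to call.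

The cyclopropyl member's barrier moves by +2.3 kcal/mol from B3LYP-D3(BJ)/def2-SVP to B3LYP-D3(BJ)/def2-TZVP, the methyl member's by +2.1 kcal/mol; with its sign, as the methyl member's barrier less the cyclopropyl member's, the gap reads +1.2 kcal/mol and then +1.0 kcal/mol: a move of 0.2 kcal/mol.

Among 560 counted pairs that 484 reactions of the class form, a gap moves by 0.4 kcal/mol in the median where a barrier moves by 2.5 kcal/mol (sizes alone), and by 1.0 kcal/mol or less in eight pairs of ten; 403 of the pairs have a gap that is called at B3LYP-D3(BJ)/def2-SVP: at B3LYP-D3(BJ)/def2-TZVP the order is kept in 353 of these, turned round in 1 and too close to call in 49; this pair is one of those counted.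

For a further pair of this class, carry the gap over from B3LYP-D3(BJ)/def2-SVP to B3LYP-D3(BJ)/def2-TZVP unchanged and allow 1.0 kcal/mol, which covers eight cases of ten; a single barrier is another matter: its median move, 2.5 kcal/mol, is at least twice the gap's, 0.4 kcal/mol; how true either level is lies outside these numbers.

This pair's gap moves by 0.2 kcal/mol, within the allowance of 1.0 kcal/mol; the cyclopropyl member has the lower barrier at B3LYP-D3(BJ)/def2-SVP; at B3LYP-D3(BJ)/def2-TZVP the two are too close to call.

How often such an estimate holds was counted on some computed cases of the class; for further cases it may hold less often.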